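`CC/[CH:5]=[N+:9](/C)[O-:2].O=[N+]([O-])[CH:6]=[CH2:1]`

Five atoms make up the ring in which the bonds change: C5, N9 and O2 on one side, C6 and C1 on the other. The reaction as drawn is `CC/[CH:5]=[N+:9](/C)[O-:2].O=[N+]([O-])[CH:6]=[CH2:1]>>CC[C@H:5]1[N:9](C)[O:2][CH2:1][C@H:6]1[N+](=O)[O-]`. As drawn, from left to right, this step is a 1,3-dipolar cycloaddition of a nitrone to an alkene. The three-atom unit sits in `CC/[CH:5]=[N+:9](/C)[O-:2]`: C5 carries an ethyl group and a hydrogen and is double-bonded to N9, N9 carries a methyl group and a positive formal charge, and O2, bonded to N9 alone, carries the negative formal charge. The two-atom unit sits in `O=[N+]([O-])[CH:6]=[CH2:1]`: C6 carries the nitro group and is double-bonded to C1, a methylene end. Two bonds form, C5-C6 and O2-C1. Each joins an end of the three-atom unit to an end of the two-atom unit, so a ring closes. In `CC[C@@H:5]1[C@H:6]([N+](=O)[O-])[CH2:1][O:2][N:9]1C` the ring runs C5, N9, O2, C1, C6 and back to C5, with the ethyl group on C5, the methyl group on N9 and the nitro group on C6. C5-N9 drops to a single bond, and C6-C1 drops to a single bond. C5 and C6 are both stereocentres as drawn in the product. The transition state on this path is exo, with the nitro group as the reference group.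

The level is B3LYP-D3(BJ)/def2-SVP in the gas phase, the energies are given in electronic energy and a barrier is counted from the complex of the two partners, unless something else is named. Bond orders are Wiberg bond orders in the IAO basis. The pairs to look at are C5 with C6 and O2 with C1: 26% of the way along the stretch of the path in which the bonds change, the electronic energy at B3LYP-D3(BJ)/def2-SVP in the gas phase lies 6.7 kcal/mol above the complex of the two partners; C5-C6 measures 2.63 Å (bond order 0.10), O2-C1 measures 2.18 Å (0.22). What barrier does the path cross? The calculation finds an 11.2 kcal/mol barrier above the complex of the two partners, in electronic energy at B3LYP-D3(BJ)/def2-SVP in the gas phase. Beside it stands a 13.5 kcal/mol barrier above the complex of the two partners, in electronic energy at ωB97M-V/def2-TZVP//B3LYP-D3(BJ)/def2-SVP in the gas phase. Where does the transition state lie? 52% of the stretch of the path in which the bonds change lies before the transition state. How far have the two forming bonds changed in bond order at the transition state? At the transition state the two forming bonds stand, on average, at 41% of their change in bond order; under 40% counts as early and over 60% as late, so it is central; the per cent of the stretch measures something else, the place on the way. Along the path the bonds change in one stage.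

Past the transition state, C5, C6, O2 and C1 are again the atoms to look at: 74% of the way along the stretch of the path in which the bonds change, the electronic energy at B3LYP-D3(BJ)/def2-SVP in the gas phase lies 3.9 kcal/mol above the complex of the two partners; C5-C6 measures 2.07 Å (bond order 0.59), O2-C1 measures 1.64 Å (0.78). The path goes on beyond the point at 74% of that stretch: the energy there is still 23.8 kcal/mol above the minimum at the product end of the path. The step has a reaction energy that comes to -19.9 kcal/mol between the minima at the two ends of the path, in electronic energy at B3LYP-D3(BJ)/def2-SVP in the gas phase.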